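`C[C:4]#[N+:9][S-:8].FC(F)(F)Oc1ccc([C:7]#[N:6])cc1>>C[c:4]1[n:9][s:8][c:7](-c2ccc(OC(F)(F)F)cc2)[n:6]1`

`[CH:4]#[N+:9][S-:8].FC(F)(F)Oc1ccc([C:7]#[N:6])cc1>>FC(F)(F)Oc1ccc(-[c:7]2[s:8][n:9][cH:4][n:6]2)cc1`

Taken from left to right as drawn, the one reaction is a 1,3-dipolar cycloaddition of a nitrile sulfide to a cyano group and so is the other.

Both reactions share one partner on the left-hand side, `[N:6]#[C:7]c1ccc(OC(F)(F)F)cc1`: a benzene ring with a cyano group, C7 triply bonded to N6, and a trifluoromethoxy group para to it. Its companion there is in each case a chain of C4, N9 and S8, with a triple bond C4-N9, a single bond N9-S8, a formal positive charge on N9 and a formal negative charge on S8: `C[C:4]#[N+:9][S-:8]` in the methyl member, `[CH:4]#[N+:9][S-:8]` in the hydrogen member. On the right-hand side of each reaction stands one molecule, with a five-membered ring of C4, N9, S8, C7 and N6 that carries the benzene ring on C7: `C[c:4]1[n:9][s:8][c:7](-c2ccc(OC(F)(F)F)cc2)[n:6]1` in the methyl member, `FC(F)(F)Oc1ccc(-[c:7]2[n:6][cH:4][n:9][s:8]2)cc1` in the hydrogen member. The right-hand side has two bonds that the left-hand side lacks: C4-N6 forms and S8-C7 forms. The formal charges on N9 and S8 are gone. C4-N9 and N6-C7 are ring bonds on the right-hand side, where the left-hand side draws them as triple bonds. The one group that is changed sits on C4: methyl in the methyl member, hydrogen in the hydrogen member. On the left-hand side C4 is the end of the chain; on the right-hand side it is the ring atom between N9 and N6. The group therefore stands, on both sides, directly on an atom of the new bond C4-N6. The atoms of the other new bond, S8 and C7, lie one ring atom away from C4: N9 stands between C4 and S8, N6 between C4 and C7.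

Lower means further towards the negative; at 1.0 kcal/mol or less apart, two reaction energies are too close to call; the same structures, optimised at B3LYP-D3(BJ)/def2-SVP, are used for both kinds of energy, and the harmonic frequencies come from that level; the level B3LYP-D3(BJ)/def2-SVP and the gas phase are common to the four reaction energies; one definition serves both members: right-hand side less left-hand side, taken between the separate, relaxed molecules of the two sides; zero-point correction means adding, for each molecule, the energy that its harmonic vibrations keep at absolute zero.

For the reaction energy in electronic energy the calculation returns -53.8 kcal/mol for the methyl member and -56.9 kcal/mol for the hydrogen member: the hydrogen member is lower in reaction energy by 3.1 kcal/mol.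

Taken in the zero-point-corrected energy, the reaction energy is -50.2 kcal/mol in the methyl member's case and -52.2 kcal/mol in the hydrogen member's: the hydrogen member is lower in reaction energy by 2.0 kcal/mol.

Subtracting the methyl member's reaction energy from the hydrogen member's gives the energy of a formal exchange: the hydrogen member's reaction forwards, the methyl member's backwards.

As the kind of energy changes, the methyl member's reaction energy shifts by +3.6 kcal/mol, the hydrogen member's by +4.7 kcal/mol; the difference was -3.1 kcal/mol and becomes -2.0 kcal/mol: a change of 1.1 kcal/mol.

In this class, where 40 pairs of 30 reactions are counted, one reaction energy shifts by 3.9 kcal/mol and a pair's difference by 0.4 kcal/mol (median sizes); in eight pairs out of ten the difference changes by 1.2 kcal/mol at most; ranking is possible in electronic energy for 32 pairs: in the zero-point-corrected energy the ranking comes out the same in 31, opposite in none, too close to call in 1; this pair was itself counted.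

For one more pair from the class, take the difference in the zero-point-corrected energy to be its value in electronic energy: within 1.2 kcal/mol of that value eight times out of ten; of the 32 ranked pairs the ranking survives in 31; for a single reaction energy the median shift is 3.9 kcal/mol, two times the difference's 0.4 kcal/mol or more; the counts compare one setting with the other and give no verdict on the harmonic treatment.

In this pair the difference changes by 1.1 kcal/mol, within the rule's 1.2 kcal/mol; the hydrogen member stays the lower member, in electronic energy and in the zero-point-corrected energy.

How often such an estimate holds was counted on some computed cases of the class; for further cases it may hold less often.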